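The step is `[O:9]=[C:2]1[CH2:6][C@H:5]2[O:8][C@@H:7]12>>[O:9]1[C:2](=[CH2:6])[C@@H:7]1[CH:5]=[O:8]`. On the left, C2 carries the carbonyl oxygen O9 and sits next to C6, a methylene carbon, and next to C7. C5 and C7 are neighbours, and each of them carries the ring oxygen O8. Two rings share the bond between C5 and C7: a four-membered ring of C2, C6, C5 and C7, and a three-membered ring of C5, C7 and O8. On the right, O9 sits in a new three-membered ring with C2 and C7. C2 carries C6 as an exocyclic methylene end, and C7 carries C5 and O8 as a formyl group. C5 has one hydrogen on both sides of the arrow, and C6 has two.

Which bonds must change? O9-C7 forms, while O8-C7 breaks and C6-C5 breaks. C5-O8 rises to a double bond, C2-C6 rises to a double bond, and O9-C2 drops to a single bond. As drawn, C7 trades O8 for O9 as its oxygen partner, and O8 ends up bound to C5 alone.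

In what sequence should these events run? The forecaster reasoned that C6-C5 would break first. It argued that O8 could stabilise the positive character left at C5. It reasoned that O9 would take up the negative charge of the fragment around C2 and C6. The forecaster pictured an open dipolar array in which O9 would be nucleophilic and C7 would be electrophilic. O9 should then close onto C7 while O8-C7 would break. The forecaster concluded that the path would run in two stages, since the second part would need what the first part had created.

How high should the climb be, and where should its top lie? The forecaster assumed that the product would offer no strong driving force. It expected the cost of breaking a carbon-carbon bond with charge separation developing to fix the height of the barrier. The forecaster judged that the transition state would be central, with C6-C5 stretched and the oxygen exchange at C7 still to come.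

Now the calculation, and first its conventions. Barriers are counted from the minimum at the reactant end of the path; unless something else is named they are given in electronic energy, in the gas phase, at B3LYP-D3(BJ)/def2-SVP. The bond orders are of Wiberg's kind, in the IAO basis and the charges are IAO charges.

Where do the atoms stand near the start of the stretch in which the bonds change? Look at the distance from O9 to C7, and at the two bonds that must break. 1% into the stretch of the path in which the bonds change, the electronic energy at B3LYP-D3(BJ)/def2-SVP in the gas phase stands at 23.2 kcal/mol above the minimum at the reactant end of the path; O9-C7 is 2.40 Å long (bond order 0.09), O8-C7 is 1.46 Å long (0.90), C6-C5 is 1.86 Å long (0.86).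

Where is the top of the climb? The transition state lies at 46% of the stretch of the path in which the bonds change. The same three bonds are the thing to look at there. 46% into the stretch of the path in which the bonds change, the electronic energy at B3LYP-D3(BJ)/def2-SVP in the gas phase stands at 55.7 kcal/mol above the minimum at the reactant end of the path; O9-C7 is 2.24 Å long (bond order 0.18), O8-C7 is 1.74 Å long (0.62), C6-C5 is 2.60 Å long (0.30). At 46% of that stretch the path is not yet at its end: the energy there lies 54.7 kcal/mol above the minimum at the product end of the path. The whole step carries a 1.0 kcal/mol reaction energy in electronic energy between the minima at the two ends of the path at B3LYP-D3(BJ)/def2-SVP in the gas phase.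

How high is that saddle point? The climb comes out as a 55.7 kcal/mol barrier in electronic energy above the minimum at the reactant end of the path at B3LYP-D3(BJ)/def2-SVP in the gas phase. Beside it stands a 64.1 kcal/mol barrier in electronic energy above the minimum at the reactant end of the path at ωB97M-V/def2-TZVP//B3LYP-D3(BJ)/def2-SVP in the gas phase. The blind forecast of 44.0 kcal/mol for the barrier in electronic energy above the minimum at the reactant end of the path at B3LYP-D3(BJ)/def2-SVP in the gas phase came out 11.7 kcal/mol too low.

Next, the place of the saddle point on the path. The blind forecast that the transition state would be central does not hold: judged by how far the bond changes have come, the transition state is early.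

Which bond has come furthest at the saddle point? At the transition state, C6-C5 is further along than O8-C7, and at the transition state, O9-C7 is less advanced than O8-C7.

And where along the path does each bond reach its own midpoint? C6-C5 is half changed at 32% of the stretch of the path in which the bonds change. O8-C7 is half changed at 53% of that stretch, and O9-C7 is half changed at 66% of that stretch.

Do the bonds change one after the other? For the sequence, the blind forecast that C6-C5 would change before O8-C7 along the path holds: along the path C6-C5 changes before O8-C7. Along the path C6-C5 changes before O9-C7. On the shape of the path, the blind forecast that the path would run in two stages does not hold: along the path the bonds change in one stage.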